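Let us put the ether on the board and read it as drawn: `N#Cc1[c:4]([O:5][CH2:2][CH:9]=[CH2:11])[cH:8][cH:10][cH:3][cH:13]1`. The ring carbon C4 carries the oxygen O5, and O5 carries an allyl chain that runs C2, C9, C11. C4 has two ring neighbours. One of them, C8, bears a hydrogen. For the second neighbour we need the other labelling, `N#C[c:6]1[c:4]([O:5][CH2:2][CH:9]=[CH2:11])cc[cH:3][cH:13]1`, where it is C6 and bears the cyano group.

The fork is then plain to draw. In every path O5-C2 breaks, and the far end of the allyl chain, C11, bonds to a ring carbon next to C4. In paths 1 and 2 the bond C8-C11 forms, and the product is `[CH2:2]=[CH:9][CH2:11][C@@H:8]1[CH:10]=[CH:3][CH:13]=C(C#N)[C:4]1=[O:5]`, with the allyl group and a hydrogen on the new saturated carbon. In paths 3 and 4 the bond C6-C11 forms, which places the allyl group and the cyano group on one carbon, as in `[CH2:2]=[CH:9][CH2:11][C@:6]1(C#N)[CH:13]=[CH:3]C=C[C:4]1=[O:5]` and its mirror form `[CH2:2]=[CH:9][CH2:11][C@@:6]1(C#N)[CH:13]=[CH:3]C=[CH:8][C:4]1=[O:5]`. The hand drawn is arbitrary: the ether is achiral, so each path gives both enantiomers. In each product C4-O5 rises to a double bond, C2-C9 rises to a double bond and C9-C11 drops to a single bond. Six of the labelled atoms form the ring at each transition state. Paths 1 and 3 go by the name chair, paths 2 and 4 by the name boat.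

What is open? How long are the two critical bonds at each saddle point, which of them has come further, and how high is each barrier?

We follow the paths one at a time. For path 1, the optimised saddle point has 2.22 Å for C8-C11 and 2.17 Å for O5-C2 at the transition state of path 1. Before we speak of progress we fix a convention: bond orders are Wiberg bond orders in the IAO basis, at B3LYP-D3(BJ)/def2-SVP. On that scale, on average the two forming and breaking bonds stand at 55% of their change in bond order at the transition state of path 1, and at the transition state of path 1, C8-C11 is less advanced than O5-C2. As for its place along the way, the transition state of path 1 is central.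

Path 4 comes next, the boat at the cyano-bearing carbon. Its saddle point shows 2.28 Å for C6-C11 and 2.39 Å for O5-C2 at the transition state of path 4. Here on average the two forming and breaking bonds stand at 61% of their change in bond order, and at the transition state of path 4, C6-C11 is less advanced than O5-C2. In the calculation the transition state of path 4 is late.

Path 2 is the boat at C8. We find 2.27 Å for C8-C11 and 2.26 Å for O5-C2 at the transition state of path 2, and on average the two forming and breaking bonds stand at 57% of their change in bond order. Here too O5-C2 is further along than C8-C11 at the transition state of path 2, and the transition state of path 2 is central.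

Path 3 is the chair at C6. The geometry has 2.24 Å for C6-C11 and 2.27 Å for O5-C2 at the transition state of path 3, and on average the two forming and breaking bonds stand at 58% of their change in bond order. For the two bonds, at the transition state of path 3, O5-C2 is further along than C6-C11, and the transition state of path 3 is central.

Now we need energies, all from the common zero, and for them a convention: energies are given in electronic energy at ωB97M-V/def2-TZVP//B3LYP-D3(BJ)/def2-SVP in the gas phase, unless something else is named, and a barrier is counted from the reactant at its lowest located minimum. The four barriers come out as follows, in rising order of the barrier in electronic energy above the reactant at its lowest located minimum at ωB97M-V/def2-TZVP//B3LYP-D3(BJ)/def2-SVP in the gas phase: path 1, 40.0 kcal/mol; path 3, 41.1 kcal/mol; path 2, 44.5 kcal/mol, and path 4, 45.0 kcal/mol, about the same. The spread across the board is a range of 5.0 kcal/mol between the lowest and the highest value of the barrier in electronic energy above the reactant at its lowest located minimum at ωB97M-V/def2-TZVP//B3LYP-D3(BJ)/def2-SVP in the gas phase in the series. For the verdict, path 1 is favoured over path 3, of the paths computed. The gap between these two chairs is computed too: the barrier in electronic energy above the reactant at its lowest located minimum at ωB97M-V/def2-TZVP//B3LYP-D3(BJ)/def2-SVP in the gas phase of path 1 lies 1.1 kcal/mol below that of path 3. Chair against boat at C8, the barrier in electronic energy above the reactant at its lowest located minimum at ωB97M-V/def2-TZVP//B3LYP-D3(BJ)/def2-SVP in the gas phase of path 1 lies 4.5 kcal/mol below that of path 2.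

What of the product side? The two carbon sites give two different dienones, and the computed values stand in rising order of the reaction energy in electronic energy between the separate, relaxed molecules of the two sides at ωB97M-V/def2-TZVP//B3LYP-D3(BJ)/def2-SVP in the gas phase: path 1, 11.5 kcal/mol, and path 2, 11.5 kcal/mol, about the same; path 3, 15.5 kcal/mol, and path 4, 15.5 kcal/mol, about the same.

That leaves the question of what sets the saddle points apart. The breaking bond is common to all four, and we can line it up across the paths: in rising order of the length of O5-C2 at the transition state: path 1, 2.17 Å; path 2, 2.26 Å, and path 3, 2.27 Å, about the same; path 4, 2.39 Å. Does the O5-C2 distance at the transition state go along with the barrier here?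

Among the four paths, in every pair that differs in both, the lower barrier in electronic energy above the reactant at its lowest located minimum at ωB97M-V/def2-TZVP//B3LYP-D3(BJ)/def2-SVP in the gas phase goes with the shorter O5-C2 distance at the transition state; in one further pair the barrier differs though that distance does not.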